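The bonds you have to make and break all stand in this one line, under their atom labels: `[H]/N=[C:9](/[CH3:2])[CH:5](C)[CH:1]=O>>C[CH:5]=[C:9]=N.O=[CH:1][CH3:2]`. Steps of two public data sets, computed anew, with the same pattern of forming, breaking and order-changing bonds between the same elements make up its class. Which bonds are they? C2-C1 forms, C5-C1 breaks, C2-C9 breaks, and C5-C9 rises to a double bond.

Now look at what you start from. The reactant `[H]/N=[C:9](/[CH3:2])[CH:5](C)[CH:1]=O` is a single open chain that holds an imine and an aldehyde. What sits at C9? This is the imine carbon, with a double bond to a nitrogen that bears one hydrogen, with the methyl group C2, and with a single bond to C5. What sits at C5? You find one hydrogen, a further methyl group that carries no label of its own in this step, and single bonds to C9 and C1. And at C1? This is the aldehyde carbon, with its hydrogen, its double bond to oxygen and its single bond to C5. The carbon-oxygen double bond and the carbon-nitrogen double bond stand in the reactant and in the products alike, and every hydrogen stays on its atom.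

At the saddle point, the reacting atoms C1, C2, C5 and C9 form a ring of four atoms.

What comes out? The chain has become two molecules. One is the ketenimine `C[CH:5]=[C:9]=N`, in which C9 bears double bonds to C5 and to nitrogen. The other is acetaldehyde `[CH3:2][CH:1]=O`, in which C1 bears the methyl group C2.

On geometries from B3LYP-D3(BJ)/def2-SVP throughout: electronic energies in the gas phase, with barriers from the minimum at the reactant end of the path. At B3LYP/def2-SVP this step's barrier is 91.2 kcal/mol, at B3LYP-D3(BJ)/def2-SVP 91.6 kcal/mol: a move by +0.4 kcal/mol. Of its class 413 steps are computed alike: for them that move has a median of -0.5 kcal/mol, and eight of ten lie between -1.3 kcal/mol and +0.1 kcal/mol: this step lies over the upper end of that span. A small median move, -0.5 kcal/mol: what counts on a next step of this class computed alike is the allowance, 0.8 kcal/mol around the barrier at B3LYP/def2-SVP with the median added: it held in eight of ten or more of these steps. For this step the sum did not come within the allowance: 90.7 kcal/mol, 0.9 kcal/mol from its barrier at B3LYP-D3(BJ)/def2-SVP; with nothing added the two barriers lie 0.4 kcal/mol apart; this step is itself among the 413 steps counted.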